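`COC[N:2]=[N+:7]=[N-:5].C[C:9]#[C:8]Br>>COC[n:2]1[n:7][n:5][c:9](C)[c:8]1Br`

`CC(C)(C)[N:2]=[N+:7]=[N-:5].C[C:9]#[C:8]Br>>CC(C)(C)[n:2]1[n:7][n:5][c:9](C)[c:8]1Br`

The pair shown is made of two reactions of a single class: from left to right as drawn, a 1,3-dipolar cycloaddition of an azide to an alkyne each time.

Both reactions share the alkyne partner, in which C8 carries the bromine and C9 the methyl group, and both use the three-nitrogen chain N2, N7, N5 of an azide. On the left-hand side of the methoxymethyl member and of the tert-butyl member stand two separate molecules, the azide and the alkyne. On the right-hand side of each stands one molecule, with a five-membered ring of the atoms N2, N7, N5, C9 and C8. Two bonds form in both members, N2-C8 and N5-C9, and these close the ring. Gone from the right-hand side are the triple bond between C8 and C9, the N2-N7 double bond of the azide chain, and the formal charges on N7 and N5. The one group that changes is the substituent on N2: methoxymethyl in the methoxymethyl member, tert-butyl in the tert-butyl member. On each side it sits directly on N2, an atom whose bonds change: on the left-hand side at the end of the azide chain, on the right-hand side in the ring, where N2 also holds the new bond to C8.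

Only the kind of energy changes; level and medium stay B3LYP-D3(BJ)/def2-SVP and the gas phase; two reaction energies within 1.0 kcal/mol of each other are too close to call; otherwise the more negative one is named as the lower; either member's reaction energy is a difference between the separate, relaxed molecules of the two sides: right-hand side less left-hand side; structures are not part of the comparison: reactants and products are those of B3LYP-D3(BJ)/def2-SVP, and so are the harmonic frequencies; in the free energies the temperature is 298.15 K and each molecule is an ideal gas at 1 atm; where two molecules become one, the free motion of two is traded for vibration in one, and the entropy so lost puts the reaction energy in free energy above the electronic one.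

The methoxymethyl member's reaction energy in electronic energy amounts to -75.6 kcal/mol, the tert-butyl member's to -73.3 kcal/mol, so that the methoxymethyl member lies 2.3 kcal/mol lower.

Taken in free energy, the reaction energy is -59.5 kcal/mol in the methoxymethyl member's case and -55.9 kcal/mol in the tert-butyl member's: a difference of 3.6 kcal/mol, and the methoxymethyl member lies lower.

The difference, the tert-butyl member's reaction energy less the methoxymethyl member's, is itself a reaction energy: that of a formal exchange, the tert-butyl member's reaction run forwards and the methoxymethyl member's run backwards.

The methoxymethyl member's reaction energy shifts by +16.1 kcal/mol between electronic energy and free energy; the tert-butyl member's shifts by +17.4 kcal/mol; the difference between the two changes by 1.3 kcal/mol, from +2.3 kcal/mol to +3.6 kcal/mol.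

From 327 reactions of this class 420 pairs were formed and counted: one reaction energy shifts by 18.2 kcal/mol and a pair's difference by 0.4 kcal/mol (median sizes); in eight pairs out of ten the difference changes by 0.8 kcal/mol at most; 264 pairs can be ranked in electronic energy, and in free energy the ranking is unchanged in 225, reversed in none and lost, as too close, in 39; this pair was itself counted.

If the pair is a new one of this class, estimate the difference in free energy by the one in electronic energy; eight times out of ten the two lie within 0.8 kcal/mol; the ranking is kept in 225 of 264 ranked pairs; one reaction energy alone shifts by 18.2 kcal/mol in the median, at least double the 0.4 kcal/mol of a difference; the 0.8 kcal/mol reflects how the differences scatter, not how accurate the harmonic treatment is.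

This pair: a change of 1.3 kcal/mol in the difference, outside the 0.8 kcal/mol that covers eight pairs in ten; in electronic energy as in free energy, the lower reaction energy belongs to the methoxymethyl member.

How often such an estimate holds was counted on some computed cases of the class; for further cases it may hold less often.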